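As drawn in `[H]/N=[CH:7]\[CH3:3].C[C:9](C)=[CH:8]N>>N=[C:7]=[CH2:3].C[CH:9](C)[CH2:8]N`, one molecule is an imine, `[H]/N=[CH:7]\[CH3:3]`: its imine carbon C7 bears the hydrogen H7 and a methyl group, C3, and H3 is one of the three hydrogens of that methyl group. The imine nitrogen carries one hydrogen of its own. The partner is an enamine, `C[C:9](C)=[CH:8]N`: its carbon-carbon double bond joins C8, which bears an amino group and one hydrogen, to C9, which bears two methyl groups and no hydrogen. Its class: steps of two public data sets, computed anew, in which bonds between the same elements form, break and change their order in the same pattern.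

The step carries two hydrogen atoms from the imine to the enamine, and no heavy atom passes from one molecule to the other. H7 passes from C7 to C9: the C7-H7 bond breaks and the C9-H7 bond forms. H3 passes from C3 to C8: the C3-H3 bond breaks and the C8-H3 bond forms. At the saddle point the reacting atoms form a ring of six atoms, in the sequence C7, H7, C9, C8, H3 and C3. The C3-C7 bond rises to a double bond, and the C9-C8 bond drops to a single bond. One product is the ketenimine `[CH2:3]=[C:7]=N`, in which C7 bears no hydrogen and has double bonds to nitrogen and to C3, now a methylene end; the nitrogen keeps its hydrogen. The other is the saturated amine `C[CH:9](C)[CH2:8]N`, in which C9 bears the former H7 and C8 bears the former H3.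

Electronic energies in the gas phase, barriers from the separated molecules; both levels on geometries from B3LYP-D3(BJ)/def2-SVP. This step's barrier is 66.4 kcal/mol at B3LYP/def2-SVP and 60.6 kcal/mol at B3LYP-D3(BJ)/def2-SVP: it moves by -5.8 kcal/mol. Its class, 71 steps computed alike, has a median of -5.7 kcal/mol for that change, with eight of ten from -6.9 kcal/mol to -4.7 kcal/mol: this step lies inside that span. A next step of this class computed alike: its barrier at B3LYP/def2-SVP plus the class's median, give or take 1.2 kcal/mol, is what to expect at B3LYP-D3(BJ)/def2-SVP: it held in eight of ten or more of these steps. On this step itself 66.4 kcal/mol with the median added gives 60.7 kcal/mol, 0.1 kcal/mol from the 60.6 kcal/mol at B3LYP-D3(BJ)/def2-SVP: within that allowance; taken as it is, the barrier at B3LYP/def2-SVP misses that at B3LYP-D3(BJ)/def2-SVP by 5.8 kcal/mol; this step is itself among the 71 steps counted.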